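`C/[CH:8]=[CH:3]/N.C[C:4](=[NH:5])[CH3:1]`

Six atoms make up the ring in which the bonds change at the saddle point: C1, H1, C3, C8, N5 and C4. The step brings together the enamine `C/[CH:8]=[CH:3]/N` and the imine `C[C:4](=[NH:5])[CH3:1]` and gives a single product, `C[C:4]([NH:5][CH:8](C)[CH2:3]N)=[CH2:1]`. Read from the drawn structures, two bonds form and one breaks. H1 leaves the methyl carbon of the imine, so that C1-H1 breaks, and it is taken up by the amino-bearing carbon of the other molecule, where H1-C3 forms. The imine nitrogen attaches to the neighbouring, methyl-bearing carbon, and N5-C8 forms. Around the ring the remaining bonds adjust: C1-C4 rises to a double bond, C4-N5 drops to a single bond, and C3-C8 drops to a single bond.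

The saddle point and the minima on both sides were optimised at B3LYP-D3(BJ)/def2-SVP in the gas phase; every other level treated below is a single point on those geometries. Two questions are open. How high is the barrier of this hydrogen shift with nitrogen-carbon bond formation at each of the four levels? And by how much does each of the other levels differ from the geometry's own?

A convention for the energies is needed at this point: barriers are counted from the separated molecules; unless something else is named they are given in electronic energy, in the gas phase, at B3LYP-D3(BJ)/def2-SVP. For this step, the barrier in electronic energy above the separated molecules in the gas phase, always with the saddle point and the minima on both sides as optimised at B3LYP-D3(BJ)/def2-SVP, comes to 36.8 kcal/mol at B3LYP-D3(BJ)/def2-SVP, 43.8 kcal/mol at B3LYP/def2-SVP, 43.2 kcal/mol at M06-2X/def2-TZVP and 43.6 kcal/mol at ωB97M-V/def2-TZVP.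

The differences against the geometry's own level are taken next, in the same sequence of levels. With the same basis set, in electronic energy in the gas phase, the change from B3LYP-D3(BJ)/def2-SVP to B3LYP/def2-SVP//B3LYP-D3(BJ)/def2-SVP raises the barrier, counted from the separated molecules, by 7.0 kcal/mol. For the next level, in electronic energy in the gas phase, the change from B3LYP-D3(BJ)/def2-SVP to M06-2X/def2-TZVP//B3LYP-D3(BJ)/def2-SVP raises the barrier, counted from the separated molecules, by 6.4 kcal/mol. Finally, in electronic energy in the gas phase, the change from B3LYP-D3(BJ)/def2-SVP to ωB97M-V/def2-TZVP//B3LYP-D3(BJ)/def2-SVP raises the barrier, counted from the separated molecules, by 6.8 kcal/mol.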